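Which bonds does this step make and break, and what sits at the reacting atoms on each side?

In `CC[C@H:4]([SiH3:5])[C:2](C)=[O:8]>>CC/[CH:4]=[C:2](\C)[O:8][SiH3:5]`, Si5-O8 has to form and Si5-C4 has to break. The step drawn here, read from left to right, is a 1,3-shift of a silyl group from carbon to oxygen.

On the left stands a ketone, `CC[C@H:4]([SiH3:5])[C:2](C)=[O:8]`. Its carbonyl carbon C2 carries a methyl group and the double bond to O8, and its neighbour C4 carries the silyl group, an ethyl group and one hydrogen. C4 is a stereocentre as drawn. On the right stands a silyl enol ether, `CC/[CH:4]=[C:2](\C)[O:8][SiH3:5]`. C2-O8 drops to a single bond and C4-C2 rises to a double bond. At that double bond, C4 carries the ethyl group and its hydrogen, while C2 carries the methyl group and O8. The ethyl and methyl groups stand on the same side as drawn.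

All energies are electronic energies in the gas phase; the geometries come from B3LYP-D3(BJ)/def2-SVP and stay the same at both levels; a reaction energy is the difference between the reactant and the product, each at its lowest located minimum. From B3LYP-D3(BJ)/def2-SVP to ωB97M-V/def2-TZVP this step's reaction energy goes from -5.8 kcal/mol to -7.7 kcal/mol, a shift of -1.9 kcal/mol. In this class, with 203 steps counted, the shift has a median of -1.8 kcal/mol, eight of ten from -2.6 kcal/mol to -0.4 kcal/mol; this step, one of those counted, lies inside that span. Given a further step of the class, the estimate of the reaction energy at ωB97M-V/def2-TZVP is the value at B3LYP-D3(BJ)/def2-SVP less 1.8 kcal/mol, give or take 1.4 kcal/mol (how far the span above reaches from its median); the margin is on the shift between the two levels alone, not on how accurate either level is. Applied to this step, the rule turns -5.8 kcal/mol into -7.6 kcal/mol (less 1.8 kcal/mol); the calculation at ωB97M-V/def2-TZVP has -7.7 kcal/mol; the difference, 0.1 kcal/mol, is inside the margin.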